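In `C[Si:4](C)(C)[CH2:5][C:8](c1ccccc1F)=[O:1]>>C[Si:4](C)(C)[O:1][C:8](c1ccccc1F)=[CH2:5]`, the left side has a trimethylsilyl group on C5, a methylene carbon that is also bonded to the carbonyl carbon C8. C8 bears the aromatic ring, whose fluorine stands on the ring carbon next to the one attached to C8. The step drawn here, read from left to right, is a 1,3-shift of a silyl group from carbon to oxygen.

The starting molecule, `C[Si:4](C)(C)[CH2:5][C:8](=[O:1])c1ccccc1F`, is a ketone with silicon on the carbon beside the carbonyl group. Its oxygen, O1, is bonded to C8 alone, by a double bond, and carries no other partner. The molecule on the right, `[CH2:5]=[C:8]([O:1][Si:4](C)(C)C)c1ccccc1F`, is a silyl enol ether, an isomer of the ketone. There O1 bridges Si4 and C8, and C5 is a terminal methylene end carrying two hydrogens. Si4-O1 is the new bond on the product side, and Si4-C5 is lost. C8-O1 drops to a single bond, and C5-C8 rises to a double bond. Of the two alkene carbons, C5 holds the hydrogens and C8 holds O1 and the aromatic ring.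

The comparison is of electronic energies in the gas phase; reaction energies are differences between the reactant and the product, each at its lowest located minimum; only the level of the energy changes: the geometries are those of B3LYP-D3(BJ)/def2-SVP. The reaction energy of this step is -6.5 kcal/mol at B3LYP/def2-SVP, -5.8 kcal/mol at B3LYP-D3(BJ)/def2-SVP, a shift of +0.7 kcal/mol. In this class, with 203 steps counted, the shift has a median of +1.4 kcal/mol, eight of ten from +0.2 kcal/mol to +2.8 kcal/mol; this step, one of those counted, lies inside that span. With a further step of this class in hand, add 1.4 kcal/mol to its reaction energy at B3LYP/def2-SVP to estimate the one at B3LYP-D3(BJ)/def2-SVP, usually to within 1.4 kcal/mol (how far the span above reaches from its median); that margin is on the change of level alone. Worked on this step, -6.5 kcal/mol plus 1.4 kcal/mol makes -5.1 kcal/mol; at B3LYP-D3(BJ)/def2-SVP the calculation gives -5.8 kcal/mol, 0.7 kcal/mol away, inside the margin.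

How often such an estimate holds was counted on some computed cases of the class; for further cases it may hold less often.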